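`CC1(C)C[C@H:1]2[C:2](=O)[O:4][C@@H:5]1[CH:6]=[CH:7]2>>O=[C:2]=[O:4].CC1(C)C[CH:1]=[CH:7][CH:6]=[CH:5]1`

`C[C@@]1(CO)C[C@H:1]2[C:2](=O)[O:4][C@@H:5]1[CH:6]=[CH:7]2>>O=[C:2]=[O:4].C[C@@]1(CO)C[CH:1]=[CH:7][CH:6]=[CH:5]1`

As drawn, from left to right, either reaction is a retro-Diels-Alder loss of carbon dioxide from the bicyclic adduct of a 2-pyrone and an alkene.

The methyl member and the hydroxymethyl member share one bicyclic lactone skeleton. Bridgeheads C1 and C5 are joined by three bridges of two atoms each: the lactone unit of C2 and O4, with the carbonyl oxygen on C2; the alkene carbons C6 and C7; and a methylene carbon on C1 bonded to a quaternary carbon on C5. In the same step, both reactions break C1-C2 and C5-O4, and no bond forms between atoms that were unbonded in the reactant. C2, O4 and the carbonyl oxygen leave as carbon dioxide, in which O4-C2 rises to a double bond. In the ring left behind, C1-C7 and C6-C5 each rise to a double bond, and C7-C6 drops to a single bond. The one change lies on the quaternary carbon. In the methyl member this carbon carries two methyl groups; in the hydroxymethyl member, a hydroxymethyl group replaces one of them. The changed group thus sits next to C5, an atom that loses a bond, and the methylene carbon separates its carbon from C1. The quaternary carbon itself neither gains nor loses a bond. Each reaction gives carbon dioxide and a six-membered carbocycle, a cyclohexadiene that keeps the quaternary carbon and its two substituents.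

Two barriers that lie 1.0 kcal/mol or less apart count as too close to call; the zero of both barriers is the reactant at its lowest located minimum; each structure is optimised at B3LYP-D3(BJ)/def2-SVP, and the harmonic frequencies are computed on it at the same level; the level B3LYP-D3(BJ)/def2-SVP and the gas phase apply to every barrier here; zero-point-corrected means that the zero-point energy of the harmonic vibrations is added to the electronic energy.

The barriers in electronic energy are 32.1 kcal/mol for the methyl member and 30.3 kcal/mol for the hydroxymethyl member: the hydroxymethyl member has the lower barrier, by 1.8 kcal/mol.

The methyl member's barrier stands at 29.6 kcal/mol and the hydroxymethyl member's at 27.7 kcal/mol in the zero-point-corrected energy, a gap of 1.9 kcal/mol with the hydroxymethyl member as the lower.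

The methyl member's barrier moves by -2.5 kcal/mol from electronic energy to the zero-point-corrected energy, the hydroxymethyl member's by -2.6 kcal/mol; the hydroxymethyl member's barrier less the methyl member's makes a gap of -1.8 kcal/mol before the change and of -1.9 kcal/mol after, a move of 0.1 kcal/mol.

For the 115 pairs counted in this class, which 117 reactions make up, a barrier's move has a median size of 2.6 kcal/mol, a gap's move one of 0.1 kcal/mol, and eight of ten gaps move by no more than 0.1 kcal/mol; where the gap is called in electronic energy, in 26 pairs, the order holds in the zero-point-corrected energy in 24, turns in none and is too close to call in 2; this pair is among those counted.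

With a further pair of the class in view, the gap in electronic energy stands for the gap in the zero-point-corrected energy, give or take 0.1 kcal/mol in eight cases of ten; a single barrier is another matter: its median move, 2.6 kcal/mol, is at least twice the gap's, 0.1 kcal/mol; these numbers are on the change of the kind of energy alone, not on how true the harmonic treatment is.

The gap of this pair moves by 0.1 kcal/mol, which lies within the 0.1 kcal/mol that covers eight cases of ten; and the order stands: the lower barrier is the hydroxymethyl member's in electronic energy and in the zero-point-corrected energy.

How often such an estimate holds was counted on some computed cases of the class; for further cases it may hold less often.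

B3LYP-D3(BJ)/def2-SVP puts the electronic barriers too low: on the same geometries ωB97M-V/def2-TZVP gives 39.1 kcal/mol for the methyl member and 36.9 kcal/mol for the hydroxymethyl member.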